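I start with the drawing: `O=[C:4]1[C@@H:5]2C[C@@H](c3ccc(Br)cc3)[C@@H:1]([CH:2]=[CH:9]2)[O:8]1>>O=[C:4]=[O:8].Brc1ccc([C@@H]2C[CH:5]=[CH:9][CH:2]=[CH:1]2)cc1`. I read the left side atom by atom. C4 carries the carbonyl oxygen and is bonded to O8, so this is a cyclic ester. O8 sits on C1. One neighbour of C1 is the carbon with the bromophenyl group, and that carbon is joined to a methylene that is bonded to C5. C5 also holds C4. The double bond between C2 and C9 bridges C1 and C5. On the right I see carbon dioxide and a cyclohexadiene that keeps the bromophenyl group. C5-C4 and C1-O8 break. O8-C4 rises to a double bond. C5-C9 rises to a double bond, C2-C1 does the same, and C9-C2 drops to a single bond.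

The step drawn here, read from left to right, is a retro-Diels-Alder loss of carbon dioxide from the bicyclic adduct of a 2-pyrone and an alkene.

How high is the climb? The forecaster reasoned that the stability of carbon dioxide should be felt already at the saddle point. It reasoned that the bicyclic skeleton should give energy back as the bonds lengthen. The forecaster judged that the bromophenyl group would stay a spectator. And where does the step end? The forecaster argued that breaking two sigma bonds should be repaid by a strong new carbon-oxygen double bond and a conjugated diene. It expected the electronic reaction energy to come out downhill.

Now I need a convention. Unless something else is named, an energy here is an electronic energy at ωB97M-V/def2-TZVP on geometries from B3LYP-D3(BJ)/def2-SVP in the gas phase, and a barrier is counted from the reactant at its lowest located minimum. I take the bare climb as my anchor: the calculation gives a barrier in electronic energy above the reactant at its lowest located minimum at ωB97M-V/def2-TZVP//B3LYP-D3(BJ)/def2-SVP in the gas phase that comes to 38.6 kcal/mol. The blind forecast of 33.0 kcal/mol for the barrier in electronic energy above the reactant at its lowest located minimum at ωB97M-V/def2-TZVP//B3LYP-D3(BJ)/def2-SVP in the gas phase was 5.6 kcal/mol too low.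

That is one saddle point, and I can quote it in several ways. I begin with vibrations at their lowest level, and there the step has a barrier in electronic energy with zero-point energy above the reactant at its lowest located minimum at ωB97M-V/def2-TZVP//B3LYP-D3(BJ)/def2-SVP in the gas phase that comes to 36.0 kcal/mol. The enthalpy of activation is the heat content of the saddle point minus that of the reactant, at constant pressure. For that kind I write down a barrier in enthalpy above the reactant at its lowest located minimum at ωB97M-V/def2-TZVP//B3LYP-D3(BJ)/def2-SVP in the gas phase that comes to 36.4 kcal/mol. Free energy comes next, with a barrier in free energy (harmonic, 1 atm) above the reactant at its lowest located minimum at ωB97M-V/def2-TZVP//B3LYP-D3(BJ)/def2-SVP in the gas phase that comes to 35.3 kcal/mol. I treat the low modes differently and get a barrier in free energy (low modes after Grimme, 1 atm) above the reactant at its lowest located minimum at ωB97M-V/def2-TZVP//B3LYP-D3(BJ)/def2-SVP in the gas phase that comes to 35.5 kcal/mol. The standard state is the last switch, and it gives a barrier in free energy (harmonic, 1 M) above the reactant at its lowest located minimum at ωB97M-V/def2-TZVP//B3LYP-D3(BJ)/def2-SVP in the gas phase that comes to 35.3 kcal/mol. With both changes made I have a barrier in free energy (low modes after Grimme, 1 M) above the reactant at its lowest located minimum at ωB97M-V/def2-TZVP//B3LYP-D3(BJ)/def2-SVP in the gas phase that comes to 35.5 kcal/mol.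

Now I keep the structures and change the method. With the saddle point and the minima on both sides kept as optimised at B3LYP-D3(BJ)/def2-SVP, the barrier in electronic energy above the reactant at its lowest located minimum in the gas phase comes to 31.6 kcal/mol at B3LYP-D3(BJ)/def2-SVP, 39.2 kcal/mol at M06-2X/def2-TZVP, 36.9 kcal/mol at PBE0-D3(BJ)/def2-SVP and 38.6 kcal/mol at ωB97M-V/def2-TZVP. I take the shifts one at a time. Set against B3LYP-D3(BJ)/def2-SVP, M06-2X/def2-TZVP//B3LYP-D3(BJ)/def2-SVP raises the barrier, counted from the reactant at its lowest located minimum, by 7.6 kcal/mol, both in electronic energy in the gas phase. Next, set against B3LYP-D3(BJ)/def2-SVP, PBE0-D3(BJ)/def2-SVP//B3LYP-D3(BJ)/def2-SVP raises the barrier, counted from the reactant at its lowest located minimum, by 5.3 kcal/mol, both in electronic energy in the gas phase.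

Last, I look at where the step goes. The path closes with a reaction energy of -4.9 kcal/mol in electronic energy between the minima at the two ends of the path at ωB97M-V/def2-TZVP//B3LYP-D3(BJ)/def2-SVP in the gas phase. The geometry's own method has a reaction energy of -8.1 kcal/mol in electronic energy between the minima at the two ends of the path at B3LYP-D3(BJ)/def2-SVP in the gas phase. The separated molecules give a reaction energy of -1.8 kcal/mol in electronic energy between the separate, relaxed molecules of the two sides at ωB97M-V/def2-TZVP//B3LYP-D3(BJ)/def2-SVP in the gas phase. The blind forecast of -14.0 kcal/mol for the reaction energy in electronic energy between the separate, relaxed molecules of the two sides at ωB97M-V/def2-TZVP//B3LYP-D3(BJ)/def2-SVP in the gas phase was 12.2 kcal/mol too low.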